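What can be read off the drawing alone? The reactant `C[CH2:9][N:7]1C[C@H:4]1[CH3:8]` is a three-membered ring of one nitrogen and two carbons. N7 carries an ethyl group, whose methylene carbon is C9, and H9 is one of the hydrogens on C9. The ring carbon C4, bonded to N7, carries the methyl carbon C8. The products are `C[CH-:9][N+:7]1=[CH:4]C1` and methane, `[CH4:8]`. Three bonds are redrawn: C4-C8 breaks, C9-H9 breaks, and C8-H9 forms. In the ring product N7 has a formal positive charge and a double bond to C4, and C9 has a formal negative charge. The reacting atoms H9, C9, N7, C4 and C8 close a ring of five atoms at the transition state.

What would one expect with nothing but these drawings? The forecaster reasoned that a methyl carbon should be a very poor leaving group. It reasoned, mistakenly, that H9 would be an ordinary alkyl hydrogen with nothing next to it to ease its removal; H9 is in fact α to the amine nitrogen N7. The forecaster expected a charge-separated product with a double bond inside a three-membered ring to lie high in energy, so the transition state should come late and the barrier should be very large. On sequence, the forecaster argued that stretching C4-C8 would build up electron density on C8, and that the hydrogen transfer would come only once the methyl fragment was anion-like. The forecaster therefore expected two stages through a single transition state.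

Each of these claims needs a number, and each number needs its conventions. On the energies, what follows is electronic energy at B3LYP-D3(BJ)/def2-SVP in the gas phase wherever nothing else is named, with each barrier counted from the minimum at the reactant end of the path. On the bonds, the bond orders are of Wiberg's kind, in the IAO basis.

Where do the three changing bonds stand near the start of the stretch, and what has been paid there? The calculation gives a point to look at: at 22% of the stretch of the path in which the bonds change the electronic energy at B3LYP-D3(BJ)/def2-SVP in the gas phase is 65.9 kcal/mol above the minimum at the reactant end of the path, with C8-H9 at 1.93 Å (bond order 0.05), C9-H9 at 1.09 Å (0.89), C4-C8 at 2.17 Å (0.82).

The next thing to know is where the top of the path lies. According to the calculation, the transition state lies at 57% of the stretch of the path in which the bonds change. What do the methyl carbon and the travelling hydrogen look like at that place? The calculation finds that at 57% of the stretch of the path in which the bonds change the electronic energy at B3LYP-D3(BJ)/def2-SVP in the gas phase is 94.7 kcal/mol above the minimum at the reactant end of the path, with C8-H9 at 1.39 Å (bond order 0.51), C9-H9 at 1.43 Å (0.45), C4-C8 at 2.37 Å (0.36).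

How does that bear on the placing of the transition state? On that question, the blind forecast that the transition state would be late does not hold: judged by how far the bond changes have come, the transition state is central.

Does the carbon-carbon bond go by itself, with the hydrogen waiting? The halfway marks of the bonds are what has to be known. The calculation finds that C4-C8 is half changed at 50% of the stretch of the path in which the bonds change, and that C8-H9 is half changed at 56% of that stretch. For the bond that gives up the hydrogen, C9-H9 is half changed at 56% of that stretch. On the sequence: the blind forecast that C4-C8 would change before C8-H9 along the path has the numbers leaning in its favour: they put C4-C8 ahead, though not by enough on every measure for a firm call. On the number of stages: the forecast that the path would run in two stages does not hold: along the path the bonds change in one stage.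

Last, how high is the climb? The path's own answer is a 94.7 kcal/mol barrier in electronic energy above the minimum at the reactant end of the path at B3LYP-D3(BJ)/def2-SVP in the gas phase. A sceptic asks for a second opinion on the same geometries, and the calculation gives a 102.6 kcal/mol barrier in electronic energy above the minimum at the reactant end of the path at ωB97M-V/def2-TZVP//B3LYP-D3(BJ)/def2-SVP in the gas phase. On the height of the barrier: the blind forecast of 88.0 kcal/mol for the barrier in electronic energy above the minimum at the reactant end of the path at B3LYP-D3(BJ)/def2-SVP in the gas phase came out 6.7 kcal/mol too low.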